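Barrier notes, structures first. `c1(ncn2c1n[n:2]n(c2=O)-c1cccc2c1cccc2)C(=O)N.[Br:1][CH2:9]C=C>>c1(-n2c(n3c(c(C(=O)N)nc3)n[n+:2]2[CH2:9]C=C)=O)c2c(ccc1)cccc2.[Br-:1]` N2 is a bare ring nitrogen. One neighbour is a second ring nitrogen and the other is the ring nitrogen carrying the naphthyl group, and that naphthyl-bearing nitrogen also sits next to a ring carbonyl. The substrate has a six-membered ring sharing an edge with a five-membered ring, and the carboxamide group stands on the five-membered ring. C9 carries Br1 and the vinyl group. Between the two sides of the drawing, N2-C9 forms and C9-Br1 breaks. In the product N2 carries the allyl group and a formal plus charge, and bromide stands alone.

In kind, the step is a displacement of halide from an alkyl halide by the ring nitrogen of a pyridine-type ring.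

How high is the barrier of this one saddle point? And how many numbers can honestly go by that name?

For the convention: barriers start from the isolated molecules, in gas-phase electronic energy, save where noted. The source of both geometries and energies is OrbMol v2, which is a neural network potential. On that footing this step carries a 35.9 kcal/mol barrier, in electronic energy, above the separate molecules. One starting conformer lies behind the barrier.

Next, the kind of energy. Low modes after Grimme means that each vibration's entropy is placed between that of a harmonic oscillator and that of a free rotor, closer to the rotor the softer the vibration, while zero-point energy and enthalpy stay harmonic. In free energy (298 K, 1 atm, low modes after Grimme), the barrier counted from the separated molecules stands 14.6 kcal/mol higher than in electronic energy. The step then stands at a 50.5 kcal/mol barrier, in free energy, above the isolated molecules.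

Then the zero: with two partners, where does the count begin? The alternative zero gives a 42.0 kcal/mol barrier, in electronic energy, above the complex of both partners. Counting from the partners' complex instead of the separate molecules adds 6.1 kcal/mol to the electronic barrier. In free energy, the calculation puts the step at a 43.7 kcal/mol barrier, in free energy, above the complex of the two partners. The potential mimics ωB97M-V with def2-TZVPD.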